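`CC(C)/[CH:3]=[S+:4]/[O-:9].CN(C)C(=O)[CH:2]=[CH2:8]>>CC(C)[C@H:3]1[S:4][O:9][C@H:2](C(=O)N(C)C)[CH2:8]1`

`CC(C)/[CH:3]=[S+:4]/[O-:9].c1cc([CH:2]=[CH2:8])cs1>>CC(C)[C@@H:3]1[S:4][O:9][C@@H:2](c2ccsc2)[CH2:8]1`

The two reactions shown share their class: either one, taken from left to right as drawn, is a 1,3-dipolar cycloaddition of a sulfine (a thiocarbonyl oxide) to an alkene.

One group on C2 separates the two reactions: the dimethylcarbamoyl member carries a dimethylcarbamoyl group there, joined through its carbonyl carbon, and the 3-thienyl member carries a 3-thienyl group, joined through a carbon of the thiophene ring. The left-hand side of each reaction holds two molecules. One is the sulfine, common to both members, in which C3 bears an isopropyl group and a hydrogen and is doubly bonded to S4, with a positive formal charge on S4 and a negative one on O9. The other is the alkene, with a double bond between C2 and the terminal methylene carbon C8. The right-hand side of each reaction holds one molecule, a neutral five-membered ring running C3, S4, O9, C2, C8. Two bonds are new on that side, C3-C8 and O9-C2. C3-S4 drops to a single bond. C8-C2 drops to a single bond. The formal charges on S4 and O9 are gone. In both members the changed group stands directly on C2, an alkene carbon on the left-hand side and, on the right-hand side, the ring carbon bonded to O9.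

Lower means more negative or less positive, and a lower member is named only where the two differ by more than 1.0 kcal/mol; structures are not part of the comparison: reactants and products are those optimised at B3LYP-D3(BJ)/def2-SVP for both levels; one definition serves both members: right-hand side less left-hand side, taken between the separate, relaxed molecules of the two sides; the four reaction energies are electronic energies, computed for the gas phase.

At B3LYP-D3(BJ)/def2-SVP the reaction energy of the dimethylcarbamoyl member is -47.5 kcal/mol and that of the 3-thienyl member -43.0 kcal/mol; the dimethylcarbamoyl member's reaction energy is the lower of the two, by 4.5 kcal/mol.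

At ωB97M-V/def2-TZVP, -38.2 kcal/mol is computed as the reaction energy of the dimethylcarbamoyl member, -35.3 kcal/mol as that of the 3-thienyl member; the two differ by 2.9 kcal/mol, with the dimethylcarbamoyl member the lower.

Run the 3-thienyl member's reaction forwards and the dimethylcarbamoyl member's backwards, on paper: the energy of that exchange is the 3-thienyl member's reaction energy less the dimethylcarbamoyl member's.

From B3LYP-D3(BJ)/def2-SVP to ωB97M-V/def2-TZVP, +9.3 kcal/mol is the shift of the dimethylcarbamoyl member's reaction energy and +7.7 kcal/mol that of the 3-thienyl member's; with its sign, the difference is +4.5 kcal/mol before and +2.9 kcal/mol after the change, 1.6 kcal/mol apart.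

The count for this class covers 480 pairs built from 376 reactions: signs aside, the median is 8.2 kcal/mol for a reaction energy's shift and 0.8 kcal/mol for a difference's change, and 1.7 kcal/mol bounds the change in eight pairs out of ten; for the 374 pairs that can be ranked at B3LYP-D3(BJ)/def2-SVP, the ranking at ωB97M-V/def2-TZVP is the same in 318, reversed in 3 and too close to call in 53; that count includes this pair.

If a further pair from the class is to be judged, the difference at B3LYP-D3(BJ)/def2-SVP is kept as the estimate at ωB97M-V/def2-TZVP, with 1.7 kcal/mol either way covering eight cases out of ten; the lower member stays the lower in 318 of 374 pairs that can be ranked; for a single reaction energy the median shift is 8.2 kcal/mol, two times the difference's 0.8 kcal/mol or more; agreement between the two settings is counted; the accuracy of either level is a separate matter.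

Carried over unchanged, this pair's difference would be off by 1.6 kcal/mol, within the 1.7 kcal/mol allowed; the ranking is the same both times: the dimethylcarbamoyl member lies lower at B3LYP-D3(BJ)/def2-SVP and at ωB97M-V/def2-TZVP.

How often such an estimate holds was counted on some computed cases of the class; for further cases it may hold less often.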